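The bonds to make and break can be read straight off the drawing of `CC[N+:5](=[CH2:7])[O-:8].CC(C)OC[C:9]#[CH:6]>>CC[N:5]1[CH2:7][C:9](COC(C)C)=[CH:6][O:8]1`. C7-C9 and O8-C6 are the two new bonds, and nothing drawn breaks outright. C7-N5 drops to a single bond, and the triple bond C9-C6 ends up as a double bond. The step drawn here, read from left to right, is a 1,3-dipolar cycloaddition of a nitrone to an alkyne.

Now look at the two partners the way you look at anything you plan to put in a flask. In the left-hand molecule, N5 carries the ethyl group and a formal plus charge, C7 is a methylene end, and O8 holds the formal minus charge. In the alkyne, C6 is the terminal carbon with its hydrogen, and C9 carries the methylene of the isopropyl ether side chain. So C7 ends up on the substituted alkyne carbon and O8 on the terminal one. The product is neutral, with N5, C7, C9, C6 and O8 in a five-membered ring and the side chain still on C9. At the saddle point between the two sides, the reacting atoms form a ring of five atoms.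

Three plain questions follow. How high is the barrier, how much energy comes out over the whole step, and how much do those two figures depend on the level chosen?

The saddle point and the minima on both sides were optimised at B3LYP-D3(BJ)/def2-SVP, and each other level here is a single point on those geometries. The setting, unless another is named: electronic energy, B3LYP-D3(BJ)/def2-SVP, the gas phase, with a barrier measured from the separated molecules. On that footing the calculation finds a barrier that comes to 7.9 kcal/mol above the separated molecules, in electronic energy at B3LYP-D3(BJ)/def2-SVP in the gas phase. For the whole step, the result is a reaction energy that comes to -52.0 kcal/mol between the separate, relaxed molecules of the two sides, in electronic energy at B3LYP-D3(BJ)/def2-SVP in the gas phase.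

Next, a second level on the same structures arrives at a barrier that comes to 9.4 kcal/mol above the separated molecules, in electronic energy at M06-2X/6-31G(d)//B3LYP-D3(BJ)/def2-SVP in the gas phase. Set against B3LYP-D3(BJ)/def2-SVP, M06-2X/6-31G(d)//B3LYP-D3(BJ)/def2-SVP raises the barrier, counted from the separated molecules, by 1.5 kcal/mol; both barriers are in electronic energy in the gas phase. Over the whole step, this one returns a reaction energy that comes to -57.7 kcal/mol between the separate, relaxed molecules of the two sides, in electronic energy at M06-2X/6-31G(d)//B3LYP-D3(BJ)/def2-SVP in the gas phase.

The third level, again on those structures, has a barrier that comes to 13.0 kcal/mol above the separated molecules, in electronic energy at ωB97M-V/def2-TZVP//B3LYP-D3(BJ)/def2-SVP in the gas phase. Set against B3LYP-D3(BJ)/def2-SVP, ωB97M-V/def2-TZVP//B3LYP-D3(BJ)/def2-SVP raises the barrier, counted from the separated molecules, by 5.1 kcal/mol; both barriers are in electronic energy in the gas phase. The whole step then stands at a reaction energy that comes to -51.2 kcal/mol between the separate, relaxed molecules of the two sides, in electronic energy at ωB97M-V/def2-TZVP//B3LYP-D3(BJ)/def2-SVP in the gas phase.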